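Question: what does "the barrier" mean for the addition of `[O-:4][N+:3]#[C:5]Br` to `C[C:2]1=[CH:6]CCC1=O`, and which numbers can carry that name?

Answer. Two bonds form, C5-C6 and O4-C2. In the drawn structures C5-N3 drops to a double bond and C6-C2 drops to a single bond. The reacting atoms form a ring of five at the transition state, and the product is `C[C@]12ON=C(Br)[C@H]1CCC2=O`. There is one saddle point. How high does it lie, in which kind of energy, and counted from where?

A convention comes before any number: energies are given in electronic energy at ωB97M-V/def2-TZVP//B3LYP-D3(BJ)/def2-SVP in the gas phase, unless something else is named, and a barrier is counted from the separated molecules. Under that convention the calculation finds a barrier of 10.9 kcal/mol in electronic energy above the separated molecules at ωB97M-V/def2-TZVP//B3LYP-D3(BJ)/def2-SVP in the gas phase.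

Now the kind of energy is varied while the zero stays where it is. With the vibrational ground level included, the same saddle point shows a barrier of 11.5 kcal/mol in electronic energy with zero-point energy above the separated molecules at ωB97M-V/def2-TZVP//B3LYP-D3(BJ)/def2-SVP in the gas phase. The enthalpy of activation is the difference in heat content between the transition state and its reference, that is, the electronic energy with zero-point and thermal terms and the pressure-volume term added. For this step it appears as a barrier of 10.8 kcal/mol in enthalpy above the separated molecules at ωB97M-V/def2-TZVP//B3LYP-D3(BJ)/def2-SVP in the gas phase. What does the free energy do? The computed value is a barrier of 23.8 kcal/mol in free energy (harmonic, 1 atm) above the separated molecules at ωB97M-V/def2-TZVP//B3LYP-D3(BJ)/def2-SVP in the gas phase. On the level of the geometry, going from electronic energy to free energy (harmonic, 1 atm) at B3LYP-D3(BJ)/def2-SVP in the gas phase raises the barrier, counted from the separated molecules, by 12.8 kcal/mol. Treating the low modes differently yields a barrier of 23.7 kcal/mol in free energy (low modes after Grimme, 1 atm) above the separated molecules at ωB97M-V/def2-TZVP//B3LYP-D3(BJ)/def2-SVP in the gas phase. Changing the standard state as well leaves a barrier of 21.8 kcal/mol in free energy (low modes after Grimme, 1 M) above the separated molecules at ωB97M-V/def2-TZVP//B3LYP-D3(BJ)/def2-SVP in the gas phase.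

Next the starting point of the count is varied. The two partners form a complex ahead of the saddle point, and this complex is a zero of its own. Counted from it, the step has a barrier of 14.2 kcal/mol in electronic energy above the complex of the two partners at ωB97M-V/def2-TZVP//B3LYP-D3(BJ)/def2-SVP in the gas phase. In free energy from that zero the result is a barrier of 18.4 kcal/mol in free energy (harmonic, 1 atm) above the complex of the two partners at ωB97M-V/def2-TZVP//B3LYP-D3(BJ)/def2-SVP in the gas phase. How far apart do the two zeros lie on the level of the geometry? There, counted from the complex of the two partners the barrier in electronic energy at B3LYP-D3(BJ)/def2-SVP in the gas phase is 5.2 kcal/mol higher than counted from the separated molecules. Keep basis-set superposition in mind: with a double-zeta basis, partners that sit close use each other's basis functions, so the complex and the saddle point both come out a few kcal/mol too low relative to the separated molecules.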